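Where between the two ends of this step does the saddle point lie, and how high does it stand? The step as drawn is `COC(=O)C[C:6]#[N+:3][S-:1].C[C:8](C)=[N:9]C(F)(F)F>>COC(=O)C[C:6]1=[N:3][S:1][N:9](C(F)(F)F)[C:8]1(C)C`. Here partner A is `COC(=O)C[C:6]#[N+:3][S-:1]`, which bears S1, N3 and C6, and partner B is `C[C:8](C)=[N:9]C(F)(F)F`, which bears C8 and N9. As drawn, from left to right, this step is a 1,3-dipolar cycloaddition of a nitrile sulfide to an imine. This way round is one of two ways in which these two partners could add; calculation alone does not settle which way such partners take in an experiment.

The structures fix what has to happen. Partner A is a chain of three atoms, with a triple bond between C6 and N3, a formal positive charge on N3 and a formal negative charge on S1. C6 carries a methylene group, and that methylene carries the ester group. Partner B has a double bond between C8 and N9; C8 carries two methyl groups, and N9 carries the trifluoromethyl group. The product is a five-membered ring of one sulfur, two nitrogens and two carbons, drawn with the formal charges gone. Two bonds form, C6-C8 and S1-N9. In the same step C8-N9 drops to a single bond, and C6-N3 drops to a double bond. Each new bond ends on a substituted atom of partner B: C6-C8 reaches the carbon with the two methyl groups, and S1-N9 reaches the nitrogen with the trifluoromethyl group.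

How long are these two bonds at the saddle point? The optimised structure has C6-C8 at 2.10 Å and S1-N9 at 2.54 Å at the transition state. The finished ring, for comparison, has C6-C8 measuring 1.55 Å at the product end of the path and S1-N9 measuring 1.77 Å.

How much of the bonding is in place by then? In what comes next, by bond order is meant the Wiberg bond order in the IAO basis, by charge the IAO charge, at B3LYP-D3(BJ)/def2-SVP. The bond order of C6-C8 at the transition state, 0.38, is larger than that of S1-N9, 0.27. Against the whole change along the path, C6-C8 has made 41% of its change in bond order at the transition state, and S1-N9 has made 30% of its change in bond order. The partners' own multiple bonds carry a C6-N3 bond order of 2.05 and a C8-N9 bond order of 1.46. On average the two forming bonds stand at 35% of their change in bond order. For the position on the path, the saddle point is early. Is there any intermediate stop along the way? In the calculation, the path has a single stage.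

Which partner gives up charge on the way there? Partner A has given up 0.17 e of charge at the transition state, and partner B has taken up 0.17 e of charge at the transition state. The atom to inspect is S1, drawn with the formal negative charge, and the calculation places a charge of -0.12 e on S1 at the reactant end of the path and a charge of 0.21 e on S1 at the transition state.

That leaves the height asked about at the start. What follows is electronic energy with zero-point energy at ωB97X-D/def2-TZVP on geometries from B3LYP-D3(BJ)/def2-SVP in the gas phase, with each barrier counted from the separated molecules, wherever nothing else is named. This step has a barrier that comes to 20.9 kcal/mol above the separated molecules, in electronic energy with zero-point energy at ωB97X-D/def2-TZVP//B3LYP-D3(BJ)/def2-SVP in the gas phase. And where does the step end? The ring product comes with a reaction energy of -25.8 kcal/mol between the separate, relaxed molecules of the two sides, in electronic energy with zero-point energy at ωB97X-D/def2-TZVP//B3LYP-D3(BJ)/def2-SVP in the gas phase.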